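What can be read off the drawing before anything is computed? The nitrone `COC(=O)C[N+:7](=[CH2:1])[O-:9]` carries a (methoxycarbonyl)methyl group on N7, and the nitrone `C1CC1[N+:7](=[CH2:1])[O-:9]` carries a cyclopropyl group on the same atom. Their partner in both reactions is `C1C[CH:3]=[CH:2]O1`, with the ring oxygen on C2. The (methoxycarbonyl)methyl member as drawn runs `COC(=O)C[N+:7](=[CH2:1])[O-:9].C1C[CH:3]=[CH:2]O1>>COC(=O)C[N:7]1[CH2:1][C@H:3]2CCO[C@H:2]2[O:9]1`. Two bonds form, C1-C3 and O9-C2, while C3-C2 and C1-N7 each drop to a single bond. N7 stands between C1 and O9, which both gain a bond, and N7 itself gains none. The one change therefore sits next to both reacting ends and on neither.

What should a group on N7 do to the barrier? From the structures alone, the forecaster reasoned that the barrier would depend mainly on how electrophilic C1 is toward the nucleophilic end of the partner, C3. The forecaster expected the methylene with its ester to pull density away from N7 and to make C1 a better partner. It also expected that slim, flexible group to rotate out of the way in the transition state. The cyclopropyl group was expected to do the opposite by donating into the neighbouring pi system and leaving the dipole less electrophilic. The forecaster concluded that both effects would push the same way and that the (methoxycarbonyl)methyl member would have the lower barrier.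

Unless something else is named, an energy here is an electronic energy at ωB97M-V/def2-TZVP on geometries from B3LYP-D3(BJ)/def2-SVP in the gas phase and a barrier is counted from the separated molecules. The blind forecast that the (methoxycarbonyl)methyl member would have the lower barrier holds: the barrier in electronic energy above the separated molecules at ωB97M-V/def2-TZVP//B3LYP-D3(BJ)/def2-SVP in the gas phase for the cyclopropyl member, 12.4 kcal/mol, is higher than that for the (methoxycarbonyl)methyl member, 9.9 kcal/mol. On the size of the gap, the blind forecast of 1.5 kcal/mol for the gap by which the (methoxycarbonyl)methyl member would lie below the other, both barriers taken in electronic energy above the separated molecules at ωB97M-V/def2-TZVP//B3LYP-D3(BJ)/def2-SVP in the gas phase, came out 1.0 kcal/mol too small, which counts as a hit. Put as one figure, the barrier in electronic energy above the separated molecules at ωB97M-V/def2-TZVP//B3LYP-D3(BJ)/def2-SVP in the gas phase of the (methoxycarbonyl)methyl member lies 2.5 kcal/mol below that of the cyclopropyl member.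

A barrier alone leaves the bonds unseen, so what has to be known about them? The reacting atoms form a ring of five atoms at each transition state, and each is exo. The charges are IAO charges and the bond orders are of Wiberg's kind, in the IAO basis, at B3LYP-D3(BJ)/def2-SVP. How far along the path does each saddle point stand? The transition state is early in both members. And how far have C1-C3 and O9-C2 come, how evenly, and what charge sits on the four atoms that bond? The two members are about the same in the mean share of their change in bond order that the two forming bonds have made, the charge on C1, the charge on O9, the charge on C3, the charge on C2 and the synchronicity, all at the transition state.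

Where does the step end? The reaction energy in electronic energy between the separate, relaxed molecules of the two sides at ωB97M-V/def2-TZVP//B3LYP-D3(BJ)/def2-SVP in the gas phase for the cyclopropyl member, -40.8 kcal/mol, is higher than that for the (methoxycarbonyl)methyl member, -42.4 kcal/mol.

A sceptic still has to ask whether the comparison hangs on the method. The barrier in electronic energy above the separated molecules at B3LYP-D3(BJ)/def2-SVP in the gas phase for the cyclopropyl member, 6.9 kcal/mol, is higher than that for the (methoxycarbonyl)methyl member, 3.5 kcal/mol.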